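Note to self, the step as drawn: `N[CH2:8]O.C[NH+:3]([O-:4])[CH3:9]>>N[CH:8](O)[CH3:9].C[NH:3][OH:4]`.

The forecaster thought at once of one concerted double group transfer between two neutral closed-shell molecules. Before going on, the names: partner A is `C[NH+:3]([CH3:9])[O-:4]`, which bears N3, O4 and C9, and partner B is `N[CH2:8]O`, which bears H8 and C8. Partner A has a formal plus charge on N3 and a formal minus charge on O4, and N3 also carries two methyl groups, of which C9 is the one that moves. Partner B has an amino group and a hydroxyl group on C8, with H8 on the same carbon. Four bonds change: C8-H8 breaks and C9-N3 breaks, while O4-H8 forms and C8-C9 forms. H8 goes from C8 to O4, and C9 goes from N3 to C8.

The forecaster reasoned that O4 would be a strong acceptor for the hydrogen. It reasoned that the charged nitrogen would leave C9 weakly bound and electrophilic. H8 should be hydridic, pushed by the two lone-pair donors on C8. The forecaster judged the hydrogen shift to be the easy part. The methyl transfer should be the costly part because C9 would have to be bonded on two sides at once in a small cyclic array. The forecaster concluded that this methyl transfer would set the barrier. It guessed one figure for the barrier and one length each for C8-H8 and O4-H8 at the transition state. The forecaster expected H8 to sit midway between C8 and O4, and it expected a central transition state.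

Now the calculation, with geometry before any energy, and the hydrogen to begin with. The computed path has a C8-H8 distance of 1.10 Å at the reactant end of the path and a C8-H8 distance of 1.57 Å at the transition state. The forecast of 1.35 Å for C8-H8 was 0.22 Å too short.

The bond that H8 is heading for comes next. Here the optimised structures give an O4-H8 distance of 0.97 Å at the product end of the path and an O4-H8 distance of 1.06 Å at the transition state. The forecast of 1.25 Å for O4-H8 was 0.19 Å too long.

Then the methyl carbon, caught between its two neighbours. Its bond to N3 shows a C9-N3 distance of 1.50 Å at the reactant end of the path and a C9-N3 distance of 2.27 Å at the transition state. Its bond to C8 shows a C8-C9 distance of 2.42 Å and a C8-C9 distance of 1.52 Å at the product end of the path.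

Bond orders and charges are the next thing to write down. The charges are IAO charges and the bond orders are of Wiberg's kind, in the IAO basis, at B3LYP-D3(BJ)/def2-SVP. How far has each bond come? Between the two breaking bonds, the bond order of C8-H8 at the transition state, 0.25, is smaller than that of C9-N3, 0.31. Between the two forming bonds, the bond order of O4-H8 at the transition state, 0.61, is larger than that of C8-C9, 0.44. Set against the whole change from one end to the other, C8-C9 stands at 44% of its change in bond order at the transition state, and O4-H8 stands at 71% of its change in bond order. For the breaking pair, C9-N3 stands at 68% of its change in bond order, and C8-H8 stands at 74% of its change in bond order. On average the four forming and breaking bonds stand at 64% of their change in bond order. The blind forecast that the transition state would be central does not hold: this is a late transition state. The path has a single stage, with a synchronicity of 0.90 at the transition state.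

Charges get read atom by atom, each one beside its reactant value. On the oxygen the path shows O4 with a charge of -0.69 e at the reactant end of the path and O4 with a charge of -0.46 e at the transition state. The migrating hydrogen comes with H8 with a charge of 0.14 e at the reactant end of the path and H8 with a charge of 0.29 e at the transition state. On these charges, the forecast that H8 would be hydridic does not hold: it grows more positive. The nitrogen has N3 with a charge of 0.18 e at the reactant end of the path and N3 with a charge of -0.06 e at the transition state. The methyl carbon has C9 with a charge of -0.30 e at the reactant end of the path and C9 with a charge of -0.39 e at the transition state. Counted by molecule, partner A has taken up 0.12 e of charge at the transition state, and partner B has given up 0.12 e of charge at the transition state.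

Energies come last in these notes. Barriers are counted from the complex of the two partners; unless something else is named they are given in electronic energy, in the gas phase, at M06-2X/def2-TZVP//B3LYP-D3(BJ)/def2-SVP. From one end of the path to the other, the calculation has a reaction energy of -17.1 kcal/mol in electronic energy between the minima at the two ends of the path at M06-2X/def2-TZVP//B3LYP-D3(BJ)/def2-SVP in the gas phase.

Each partner pays for its distorted shape at the transition state, and the two then interact in those shapes. On that split, the 56.5 kcal/mol of electronic energy to distort partner A, the 55.1 kcal/mol of electronic energy to distort partner B and the electronic interaction energy of -49.0 kcal/mol between them add up to the barrier of 62.6 kcal/mol in electronic energy above the separated molecules at B3LYP-D3(BJ)/def2-SVP in the gas phase. The electronic distortion energy of partner B at B3LYP-D3(BJ)/def2-SVP in the gas phase, 55.1 kcal/mol, is smaller than that of partner A, 56.5 kcal/mol.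

For the height of the step itself, the calculation gives a barrier in electronic energy above the complex of the two partners at M06-2X/def2-TZVP//B3LYP-D3(BJ)/def2-SVP in the gas phase that comes to 88.0 kcal/mol. The blind forecast of 50.0 kcal/mol for the barrier in electronic energy above the complex of the two partners at M06-2X/def2-TZVP//B3LYP-D3(BJ)/def2-SVP in the gas phase was 38.0 kcal/mol too low.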